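What are the two ways in which `N#CCN=[N+]=[N-]` can add across the double bond of `C=COC(C)C`, and what barrier does the calculation give for each?

The labelled azide is `N#CC[N:7]=[N+:8]=[N-:1]`. Its chain of three nitrogens runs from N7, which carries the cyanomethyl group, through N8, which bears the formal positive charge, to the terminal N1, which bears the formal negative charge. The labelled alkene is `CC(C)O[CH:2]=[CH2:6]`. C2 carries the oxygen of the isopropoxy group and one hydrogen, and C6 is a bare methylene end. Each end of the nitrogen chain must bond to one end of the double bond, and this can happen in two ways. On the substituted carbon at terminal nitrogen path, the new bonds are N7-C6 and N1-C2, and the product is `CC(C)O[C@H:2]1[CH2:6][N:7](CC#N)[N:8]=[N:1]1`. On the substituted carbon at substituted nitrogen path, the new bonds are N7-C2 and N1-C6, and the product is `CC(C)O[C@@H:2]1[CH2:6][N:1]=[N:8][N:7]1CC#N`. Each product has a ring of five atoms. C2 is bonded to N1 in one ring and to N7 in the other, and in that other ring the isopropoxy and cyanomethyl groups stand on neighbouring ring atoms. Two bonds form on each path. On both, C2-C6 drops to a single bond, and N7-N8 drops to a single bond.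

From these structures the forecaster reasoned that the cyanomethyl group would draw electron density out of the nitrogen chain. The forecaster expected that the isopropoxy group would push electron density into the double bond. It reasoned that the filled orbital of the alkene would meet the empty orbital of the azide. The large coefficients should sit on C6 and on N1, and the best orbital match would therefore join C6 to N1 and C2 to N7. The forecaster thought that positive charge would gather on C2 beside the oxygen, and that negative charge would gather on N7. The rival orientation should mismatch both coefficients and should put the charges on the wrong atoms. The forecaster expected that the substituted carbon at substituted nitrogen path would have the lower barrier. The forecaster also judged that the gap could be given as a figure.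

Unless something else is named, an energy here is an electronic energy at ωB97M-V/def2-TZVP on geometries from B3LYP-D3(BJ)/def2-SVP in the gas phase, and a barrier is counted from the separated molecules. On the order of the paths, the blind forecast that the substituted carbon at substituted nitrogen path would have the lower barrier holds: the barrier in electronic energy above the separated molecules at ωB97M-V/def2-TZVP//B3LYP-D3(BJ)/def2-SVP in the gas phase on the substituted carbon at terminal nitrogen path, 21.4 kcal/mol, is higher than that on the substituted carbon at substituted nitrogen path, 16.9 kcal/mol. The blind forecast of 3.0 kcal/mol for the gap by which the substituted carbon at substituted nitrogen path would lie below the other, both barriers taken in electronic energy above the separated molecules at ωB97M-V/def2-TZVP//B3LYP-D3(BJ)/def2-SVP in the gas phase, came out 1.5 kcal/mol too small, which counts as a hit. Set side by side, the substituted carbon at substituted nitrogen path is favoured over the substituted carbon at terminal nitrogen path, of the paths computed. In the calculation, the barrier in electronic energy above the separated molecules at ωB97M-V/def2-TZVP//B3LYP-D3(BJ)/def2-SVP in the gas phase of the substituted carbon at substituted nitrogen path lies 4.5 kcal/mol below that of the substituted carbon at terminal nitrogen path.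

How do the two transition states differ in the lengths of their new bonds? At each of them the reacting atoms form a ring of five atoms. Taking one saddle point, N7-C6 at the transition state of the substituted carbon at terminal nitrogen path, 2.12 Å, is shorter than N1-C2, 2.23 Å. At its rival, N7-C2 at the transition state of the substituted carbon at substituted nitrogen path, 2.34 Å, is longer than N1-C6, 2.01 Å.

For the second measure of each new bond, by bond order is meant the Wiberg bond order in the IAO basis, at B3LYP-D3(BJ)/def2-SVP. N7-C6 stands at 35% of its change in bond order at the transition state of the substituted carbon at terminal nitrogen path, and N1-C2 stands at 33% of its change in bond order. On this measure, at the transition state of the substituted carbon at terminal nitrogen path, N7-C6 and N1-C2 are about equally far along. The rival saddle point gives a different pair: N7-C2 stands at 23% of its change in bond order at the transition state of the substituted carbon at substituted nitrogen path, and N1-C6 stands at 46% of its change in bond order. Here too the two bonds can be set against each other: at the transition state of the substituted carbon at substituted nitrogen path, N7-C2 is less advanced than N1-C6. Both saddle points can also be placed along their paths: the transition state is early in both paths.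

Beyond the saddle points stand the two products, and the reaction energy in electronic energy between the separate, relaxed molecules of the two sides at ωB97M-V/def2-TZVP//B3LYP-D3(BJ)/def2-SVP in the gas phase on the substituted carbon at terminal nitrogen path, -32.1 kcal/mol, is higher than that on the substituted carbon at substituted nitrogen path, -35.4 kcal/mol. The level used for the geometries has barriers of its own: the barrier in electronic energy above the separated molecules at B3LYP-D3(BJ)/def2-SVP in the gas phase on the substituted carbon at substituted nitrogen path, 9.1 kcal/mol, is lower than that on the substituted carbon at terminal nitrogen path, 14.9 kcal/mol.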